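`N#C[C:11]1=[C:6](C#N)[C@H:5]2[CH2:10][CH2:1][C@@H:3]1[CH:7]=[C:2]2c1ccccc1F`

A: Two bonds have to break, C5-C10 and C3-C1, and no new link between separate atoms has to be made: `N#C[C:11]1=[C:6](C#N)[C@H:5]2[CH2:10][CH2:1][C@@H:3]1[CH:7]=[C:2]2c1ccccc1F>>N#C[c:11]1[c:6](C#N)[cH:5][c:2](-c2ccccc2F)[cH:7][cH:3]1.[CH2:10]=[CH2:1]`.

B: Say what joins C5 and C3 in the reactant.

A: Those two carbons are the bridgeheads, each with one hydrogen, and three bridges run between them. In the first, C6 is bonded to C5 and C11 to C3, with a double bond C6-C11 and a cyano group on each carbon. In the second, C2 is bonded to C5 and C7 to C3, with a double bond C7-C2; C2 carries the fluorophenyl group and C7 a hydrogen. The third bridge is the saturated pair C10 and C1, two methylene carbons.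

B: Now the part that leaves.

A: The saturated bridge leaves as ethene, and C1-C10 rises to a double bond. The remaining atoms stay in one ring, which is the benzene ring of the product. The cyano groups stand on the neighbouring carbons C11 and C6, and the fluorophenyl group stands on C2.

B: So C5-C6, C5-C2, C11-C3 and C3-C7 are single as drawn on the left, while C6-C11 and C7-C2 are double, and all six end as ring bonds of the arene.

A: The step drawn here, read from left to right, is a retro-Diels-Alder loss of an alkene from a bicyclooctadiene to an arene.

B: One convention for the bonds: the bond orders are of Wiberg's kind, in the IAO basis. Do C5-C10 and C3-C1 change together or one after the other?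

A: Along the path C3-C1 and C5-C10 change together.

B: Energies next. The level is B3LYP-D3(BJ)/def2-SVP in the gas phase and the energies are given in electronic energy, unless something else is named; a barrier is counted from the minimum at the reactant end of the path. Where does the transition state lie?

A: The transition state comes at 46% of the stretch of the path in which the bonds change.

B: Look at C5-C10 and C3-C1 there.

A: 46% into the stretch of the path in which the bonds change, the electronic energy at B3LYP-D3(BJ)/def2-SVP in the gas phase stands at 30.9 kcal/mol above the minimum at the reactant end of the path; C5-C10 is 2.10 Å long (bond order 0.47), C3-C1 is 2.13 Å long (0.44).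

B: How high is the barrier?

A: The calculation has a barrier of 30.9 kcal/mol in electronic energy above the minimum at the reactant end of the path at B3LYP-D3(BJ)/def2-SVP in the gas phase. Beside it stands a barrier of 36.5 kcal/mol in electronic energy above the minimum at the reactant end of the path at ωB97M-V/def2-TZVP//B3LYP-D3(BJ)/def2-SVP in the gas phase.

B: Then back to C10 and C1 and their bonds to the ring, C5-C10 and C3-C1.

A: 96% into the stretch of the path in which the bonds change, the electronic energy at B3LYP-D3(BJ)/def2-SVP in the gas phase stands at 13.5 kcal/mol above the minimum at the reactant end of the path; C5-C10 is 2.59 Å long (bond order 0.06), C3-C1 is 2.61 Å long (0.06). The point at 96% of that stretch is not the path's end: its energy stands 13.6 kcal/mol above the minimum at the product end of the path. The step carries a reaction energy in electronic energy between the minima at the two ends of the path at B3LYP-D3(BJ)/def2-SVP in the gas phase that comes to -0.1 kcal/mol. B3LYP-D3(BJ)/def2-SVP puts this step's reaction energy too low: on the same geometries ωB97M-V/def2-TZVP gives +3.1 kcal/mol. In electronic energy the step is therefore uphill, not downhill.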